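Here is today's step, as drawn: `CC(=O)[C@H:3]([C:2]#[CH:9])[O:5][CH:6]=[CH2:4]>>CC(=O)[CH:3]=[C:2]=[CH:9][CH2:4][CH:6]=[O:5]`. Start at the atoms that react and read what sits on them. What does C3 carry? Four things: a hydrogen, the acetyl group, the oxygen O5 and the alkyne carbon C2. The acetyl group, with its methyl and its ketone carbonyl, stands directly on C3, and C3 is the one stereocentre drawn in `[CH:9]#[C:2][C@H:3]([O:5][CH:6]=[CH2:4])C(C)=O`. What about the other end of the alkyne? C9 is a terminal alkyne carbon, with one hydrogen beside its bond to C2. Now go across the oxygen. O5 links C3 to C6, and C6 and C4 make up a vinyl group: C6 bears one hydrogen, and C4 is a methylene end with two hydrogens. You are looking at an ether with a vinyl group on one side and, on the other, a propargylic carbon that carries a ketone.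

As drawn, from left to right, this step is a propargyl Claisen-type [3,3]-sigmatropic rearrangement to an allene.

Which bonds change? Count them off on the drawing. One new bond forms, C4-C9, joining the methylene end to the terminal alkyne carbon. One bond breaks, O5-C3, and the ether linkage is gone. Four further bonds stay between the same atoms and change their order. C6-O5 rises to a double bond. C4-C6 drops to a single bond. C3-C2 rises to a double bond. C2-C9, a triple bond in the reactant, drops to a double bond.

What do you have in the end? Read `CC(=O)[CH:3]=[C:2]=[CH:9][CH2:4][CH:6]=[O:5]` from left to right: the acetyl group on C3, then the allene C3, C2, C9, with one hydrogen on each of its end carbons, then C4 as a methylene link, and last the aldehyde group made of C6 and O5. The acetyl group now stands on one end of the allene, and the methylene link stands on the other. In the transition state the reacting atoms form a ring of six atoms, C3, C2, C9, C4, C6 and O5, and the acetyl carbonyl lies s-cis to the forming C3-C2 double bond.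

At B3LYP-D3(BJ)/def2-SVP in the gas phase: electronic energies, counted from the minimum at the reactant end of the path; a bond's progress is the share made of its change in Wiberg bond order between the path's two ends. This step's barrier is 23.6 kcal/mol and its reaction energy -29.2 kcal/mol. The saddle point in numbers: C4-C9 2.40 Å (bond order 0.24) and O5-C3 1.86 Å (bond order 0.47). There the two forming and breaking bonds have come 37% of their way on the mean; in its class, 120 steps computed alike, the median is 38% and eight of ten lie between 32% and 41%: this step lies inside that span. Cut in two at their median reaction energy, -24.9 kcal/mol, these steps part so: the more downhill half has its saddle points at a median of 37%, the other half at 40%: in this class the bonds have come less far at the saddle points of the more downhill steps; this step is of the more downhill half. Three classes, computed alike and ordered by their median reaction energies, each with that median and, behind it, the median of how far the bonds have come at its saddle points: a Curtius rearrangement, 165 steps: -47.7 kcal/mol, 35%; this step's class, 120 steps: -24.9 kcal/mol, 38%; a 1,3-dipolar cycloaddition of nitrous oxide to an alkene, 71 steps: +0.9 kcal/mol, 42%. At the more reliable ωB97M-V/def2-TZVP the median reaction energy for the Curtius rearrangement would be about -56 kcal/mol in place of -47.7 kcal/mol. At ωB97M-V/def2-TZVP the median reaction energy for the 1,3-dipolar cycloaddition of nitrous oxide to an alkene would be about -5 kcal/mol in place of +0.9 kcal/mol, so over half of the steps counted for it are downhill, not uphill.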